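`[CH:4]#[N+:3][CH2-:5].COC[C:7]#[CH:9]>>COC[C:7]1=[CH:9][CH2:5][N:3]=[CH:4]1`

`[CH:4]#[N+:3][CH2-:5].CCO[C:7]#[CH:9]>>CCO[C:7]1=[CH:9][CH2:5][N:3]=[CH:4]1`

As drawn, from left to right, either reaction is a 1,3-dipolar cycloaddition of a nitrile ylide to an alkyne.

Both reactions start from the same nitrile ylide, a chain of three atoms: C4 carrying one hydrogen, N3 with the formal plus charge, and C5, a methylene end with the formal minus charge. Both alkynes have a hydrogen on C9 and their substituent on C7. In the methoxymethyl member and the ethoxy member alike, two bonds form, C4-C7 and C5-C9, and no bond breaks as drawn. C7-C9, triple in the alkyne, is drawn double in the product, and so is N3-C4, triple in the nitrile ylide. The one group that is changed sits on C7, an atom of the new C4-C7 bond. The methoxymethyl member has a methylene carbon on C7, with the oxygen on that methylene; the ethoxy member has the oxygen bonded straight to C7. Each product is a five-membered ring of C4, N3, C5, C9 and C7, four carbons and one nitrogen, with the group still on C7.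

All barriers here are electronic energies in the gas phase; no structure is optimised anew for either level: the geometries are those of B3LYP-D3(BJ)/def2-SVP; a gap is called only where it is larger than 1.0 kcal/mol; both members' barriers are counted from the separated molecules.

The barriers at B3LYP-D3(BJ)/def2-SVP are 4.7 kcal/mol for the methoxymethyl member and 6.8 kcal/mol for the ethoxy member: the methoxymethyl member has the lower barrier, by 2.1 kcal/mol.

At ωB97M-V/def2-TZVP, the methoxymethyl member has a barrier of 6.9 kcal/mol and the ethoxy member one of 8.5 kcal/mol, a gap of 1.6 kcal/mol with the methoxymethyl member as the lower.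

Set against B3LYP-D3(BJ)/def2-SVP, ωB97M-V/def2-TZVP moves the methoxymethyl member's barrier by +2.2 kcal/mol and the ethoxy member's by +1.7 kcal/mol: the gap (the ethoxy member's barrier less the methoxymethyl member's) goes from +2.1 kcal/mol to +1.6 kcal/mol and so moves by 0.5 kcal/mol.

Across 242 counted pairs of 245 reactions in this class, by size, the median move is 2.7 kcal/mol for a barrier and 0.4 kcal/mol for a gap, and eight gaps of ten move by 0.7 kcal/mol or less; the order that is called at B3LYP-D3(BJ)/def2-SVP, in 167 pairs, stands at ωB97M-V/def2-TZVP in 131, is turned round in none and is too close to call in 36; the class's count takes in this pair too.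

Turning to a further pair of the class, carry the gap over from B3LYP-D3(BJ)/def2-SVP to ωB97M-V/def2-TZVP unchanged and allow 0.7 kcal/mol, which covers eight cases of ten; a single barrier is another matter: its median move, 2.7 kcal/mol, is at least twice the gap's, 0.4 kcal/mol; how true either level is lies outside these numbers.

Worked on this pair: a move of 0.5 kcal/mol, within the allowance of 0.7 kcal/mol; the methoxymethyl member has the lower barrier at B3LYP-D3(BJ)/def2-SVP and at ωB97M-V/def2-TZVP alike: the order holds.

How often such an estimate holds was counted on some computed cases of the class; for further cases it may hold less often.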